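Step to keep: `C[C:1](=[O:9])[N-:2][N+:4]#[C:6]c1cccc(C(F)(F)F)c1>>C[c:1]1[o:9][c:6](-c2cccc(C(F)(F)F)c2)[n:4][n:2]1`. Start with what sits at the reacting atoms. C1 is a carbonyl carbon: it carries a methyl group, a double bond to O9 and a single bond to N2. N2 bears the formal negative charge and has no hydrogen; its two neighbours are C1 and N4. N4 bears the formal positive charge and is triple-bonded to C6. The two formal charges sit on adjacent nitrogens and cancel, so the molecule is neutral overall. C6 has one further substituent, a phenyl ring, with a trifluoromethyl group meta to the ring carbon joined to C6. So the reactant is an open chain of five atoms, O9, C1, N2, N4, C6, with the methyl group on C1 and the aryl ring at the C6 end.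

The step drawn here, read from left to right, is a ring closure of an N-acyl nitrile imine to a 1,3,4-oxadiazole.

Now the bonds, by label. One bond forms, C6-O9, and none breaks as drawn. That new bond joins the two ends of the chain and closes a five-membered ring. The other three changes are changes of bond order. C1-O9 drops to a single bond. N2-C1 gains double-bond character. C6-N4 loses its triple bond and becomes a bond of the new ring. In the product, O9 stands between C1 and C6, the two nitrogens are still joined to each other, C1 bears the methyl group, C6 bears the aryl ring, and the formal charges on N2 and N4 are gone.

Electronic energies in the gas phase, barriers from the reactant at its lowest located minimum; both levels on geometries from B3LYP-D3(BJ)/def2-SVP. This step's barrier is 7.6 kcal/mol at M06-2X/def2-TZVP and 4.4 kcal/mol at ωB97M-V/def2-TZVP: it moves by -3.2 kcal/mol. Over 97 steps of the class, computed alike, that change has a median of -3.2 kcal/mol; its middle eight tenths run from -3.4 kcal/mol to -3.1 kcal/mol: this step lies inside that span. For a next step of this class computed alike: add the class's median to the barrier at M06-2X/def2-TZVP and allow for 0.2 kcal/mol: in eight of ten or more of these steps the sum lay that near the barrier at ωB97M-V/def2-TZVP. For this step too the sum came within the allowance: 4.4 kcal/mol, 0.0 kcal/mol from its barrier at ωB97M-V/def2-TZVP; taken as it is, the barrier at M06-2X/def2-TZVP misses that at ωB97M-V/def2-TZVP by 3.2 kcal/mol; this step is itself among the 97 steps counted.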